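I write down `[H]/N=[C:1]([C:11](C)=[CH:3][CH3:5])\[CH:8]=N\[H]>>C[C:11]([CH:3]=[CH2:5])=[C:1]=N.N=[CH2:8]` and go through it atom by atom. C1 is an imine carbon. It is double-bonded to a nitrogen that carries one hydrogen, and it holds two carbon neighbours, C11 and C8. C8 is the carbon of a second imine group. It has one hydrogen of its own, a double bond to its own nitrogen, and a single bond to C1. C11 is an alkene carbon with a methyl group on it. C3 is its alkene partner and carries one hydrogen. C5 is the carbon of the terminal methyl group on C3. H5 is one of the three hydrogens on C5. The molecule is a diimine with a four-carbon alkenyl arm: `[H]/N=C(\C=N\[H])C(C)=CC`.

Now the changes. C5-H5 breaks. C8-H5 forms. C1-C8 breaks. Two bonds break and one forms; I commit to that count. The chain in between adjusts. C5-C3 rises to a double bond. C11-C3 drops to a single bond. C1-C11 rises to a double bond. I trace the reacting atoms round: H5, C5, C3, C11, C1, C8, and on to H5 again. They make a ring of six atoms at the transition state. What is there at the end? There is `C[C:11]([CH:3]=[CH2:5])=[C:1]=N`, where C1 is double-bonded on both sides, to nitrogen and to C11, and where C3 and C5 make a new terminal vinyl group. And there is `N=[CH2:8]`, an imine of one carbon, with C8 now carrying two hydrogens, the former H5 among them.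

Then `C[C:12](=O)/[C:9](N)=[C:10](/N)[OH:14]>>C[C:12](=O)[OH:14].N[C:10]#[C:9]N`. C12 is the carbonyl carbon of an acetyl group: a methyl group on one side, a double-bonded oxygen, and C9 on the other side. C9 is an alkene carbon with an amino group. C10 is its alkene partner. C10 carries a second amino group and the hydroxyl oxygen O14. O14 keeps its hydrogen on both sides of the arrow.

The changes here. C12-O14 forms. C9-C12 breaks. C10-O14 breaks. One bond forms, two break. C10-C9 rises to a triple bond. The reacting atoms are C12, C9, C10 and O14: a ring of four atoms at the transition state. The whole hydroxyl group moves from C10 to C12. At the end I have `C[C:12](=O)[OH:14]`, acetic acid, and `N[C:10]#[C:9]N`, an alkyne with an amino group at each end.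

Where are the two alike? Each starts from a single molecule in which a carbon-carbon double bond stands next to a double bond from carbon to a heteroatom. Each gives two fragments. Each cuts one carbon-carbon single bond. In each, the fragment cut off at that bond picks up something from the other end of the chain: a hydrogen in the first reaction, a hydroxyl group in the second. Where do they part? The rings differ, six atoms against four. The heteroatoms differ: nitrogen alone in the first reaction, nitrogen and oxygen in the second. Three bonds change their drawn order in the first reaction, one in the second. The first reaction ends with two double bonds meeting at one carbon, the second with a triple bond. The traveller is a bare hydrogen in the first reaction, an oxygen with its hydrogen still attached in the second.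

Reading the two drawings side by side, in the first reaction a hydrogen is among the atoms whose bonds form or break, in the second reaction none is; both start from one molecule and end as more than one.

Each barrier is counted from the minimum at the reactant end of the path; all stand at ωB97M-V/def2-TZVP on geometries from B3LYP-D3(BJ)/def2-SVP in the gas phase. A frequency calculation at B3LYP-D3(BJ)/def2-SVP gives the zero-point and thermal terms; the temperature is 298.15 K. From electronic energy to free energy, the first reaction's barrier in kcal/mol reads 71.3 (electronic energy), 67.5 (zero-point energy added), 67.2 (enthalpy), 68.0 (free energy, harmonic, 1 atm), 67.8 (free energy, low modes after Grimme, 1 M). The second reaction's barrier in kcal/mol: electronic energy 70.6; with zero-point energy 68.3; enthalpy 68.1; free energy (harmonic, 1 atm) 68.6; free energy (low modes after Grimme, 1 M) 68.5.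

One molecule stands to the left of each arrow. A move of the standard state from 1 atm to 1 M changes neither free-energy barrier: one species goes in and one saddle point comes out in each reaction. The low modes' treatment after Grimme moves the first reaction's barrier by about -0.1 and the second's by about 0.0 kcal/mol in the last step, apart from the standard state.

For the hydrogen transfer and the hydroxyl transfer set next to each other, the two barriers lie within 1.0 kcal/mol of each other at both ends of the series, in electronic energy and in free energy (low modes after Grimme, 1 M). On the way from the diimine to its two fragments and from the acetyl compound to its two, adding zero-point energy moves the first reaction's barrier by -3.8 and the second reaction's by -2.3 kcal/mol: the first reaction's step is the lower by 1.5 kcal/mol. I count the bonds to hydrogen off the drawings, ten in the diimine and eight in the acetyl compound: above 2,500 cm-1 the first reaction has ten modes in the reactant and nine at the saddle point, the second eight and eight; in both the first count equals the number of bonds to hydrogen atoms. Keeping C5-H5, the bond that breaks, in view: of the two zero-point steps the modes above 2,500 cm-1 give -4.3 in the first reaction and 0.0 kcal/mol in the second, 4.3 kcal/mol apart, the lower in the first reaction; all other modes together give +0.5 in the first and -2.3 kcal/mol in the second. With a hydrogen on the move in one drawing and every hydrogen keeping its partner in the other, the zero-point step is the lower where a hydrogen is among the atoms whose bonds form or break, as in 78 of 100 pairs of this kind. The modes above 2,500 cm-1 are the stretches of the bonds to hydrogen; in the first reaction the hydrogen whose bond breaks has no such stretch at the saddle point, and that stretch's zero-point energy comes off the barrier. Next I place the hydrogen transfer from C5 to C8 among its relatives: the first reaction's zero-point step, -3.8 kcal/mol, lies between the first and the last tenth of the 830 reactions from one molecule, where a hydrogen goes from carbon to carbon: median -3.7, first and last tenth -5.2 and -2.7 kcal/mol. Then the hydroxyl transfer from C10 to C12: among the 2,894 reactions from one molecule with no hydrogen among the atoms whose bonds form or break, whose changing bonds close a ring of four, the zero-point step has a median of -1.9 and its first and last tenth at -3.3 and -0.8 kcal/mol: the second reaction's, -2.3 kcal/mol, lies between these two tenths.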